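`O=[C:4]([CH:7]=[N+:9]=[N-:1])[CH2:5]CC1CCCC1`

C5-C7 has to form, and C5-C4 and C7-N9 have to break, in `O=[C:4]([CH:7]=[N+:9]=[N-:1])[CH2:5]CC1CCCC1>>[N:1]#[N:9].O=[C:4]=[CH:7][CH2:5]CC1CCCC1`. As drawn, from left to right, this step is a Wolff rearrangement.

One molecule stands on the left and two on the right. The reactant is a diazo ketone on an open chain. C4 is the carbonyl carbon: it carries the oxygen by a double bond, and its two other neighbours are C5 and C7. C7 is the diazo carbon, with one hydrogen on it and a double bond to N9 as drawn. The nitrogen atoms run on from there, C7 to N9 to N1, with the formal plus charge on N9 and the formal minus charge on N1. C5 is a methylene carbon with two hydrogens. Beyond it stands one further methylene group, and that group carries a cyclopentyl ring of five carbons. The atoms beyond C5 carry no labels, and they appear unchanged on both sides of the arrow.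

C7-N9 breaks, and N9 and N1 end up as neutral dinitrogen, where N9-N1 rises to a triple bond. Both formal charges are gone from the drawing on the right. C5-C4 breaks and C5-C7 forms, so the methylene carbon C5, bonded to the carbonyl carbon on the left, is bonded to C7 on the right. C4-C7 rises to a double bond. The new organic product is a ketene: C4 bears two double bonds, one to the oxygen and one to C7, and C7 bears its hydrogen and C5.

Both barriers count from the reactant at its lowest located minimum, at B3LYP-D3(BJ)/def2-SVP, with geometries and harmonic frequencies of that level, as an ideal gas at 298.15 K and 1 atm; in this class one molecule passes through the saddle point. A Gibbs free energy of activation adds to the electronic barrier the changes in zero-point energy, thermal enthalpy and, times minus the temperature, entropy. In electronic energy 43.0 kcal/mol, in free energy 39.4 kcal/mol: this reaction's correction comes to -3.6 kcal/mol. By itself the entropy term is -0.8 kcal/mol: on one molecule's way to the saddle point, translation and nearly all rotation stay as they were. Over 104 counted reactions of the class: a median of -4.9 kcal/mol, -5.6 kcal/mol to -3.6 kcal/mol for four in five; here it lies at the upper end of that range. Among these reactions a correction of -4.9 kcal/mol brought the electronic barrier to the one in free energy, within a margin of 1.3 kcal/mol, in at least four cases in five. What the median correction gives here, 38.1 kcal/mol, misses the computed 39.4 kcal/mol by 1.3 kcal/mol: inside the margin. This step's electronic barrier is better taken from ωB97M-V/def2-TZVP, which on the same geometries gives 34.1 kcal/mol.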